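What sits on and next to the reacting atoms can be read from the reaction as drawn: `COc1cccc(-c2cc[c:5](-[c:8]3[n:3][o:1][c:4](=O)[o:6]3)cn2)c1>>COc1cccc(-c2cc[c:5]([N:3]=[C:8]=[O:6])cn2)c1.O=[C:4]=[O:1]`

As drawn, from left to right, this step is a loss of carbon dioxide from a dioxazolone to an isocyanate (the Lossen type).

What carries the reacting ring? C5 is a carbon of a pyridine ring, and each of its two ring neighbours is a carbon bearing one hydrogen. One of these neighbours is bonded to the pyridine nitrogen. The pyridine carbon opposite C5 stands on the other side of that nitrogen and bears a phenyl ring, which has a methoxy group meta to the link between the two rings. The pyridine nitrogen, the phenyl ring and the methoxy group hold no labelled atom.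

Which atoms make up the dioxazolone? Its five-membered ring runs C8, N3, O1, C4, O6 and closes back to C8. C8 bears the pyridine ring through C5 and has N3 and O6 as its ring neighbours. C4 stands between O1 and O6 and carries a carbonyl oxygen outside the ring. N3 and O1 are directly bonded, and this is the one nitrogen-oxygen bond of the ring.

Which bonds break? Three do. N3-O1 breaks, C4-O6 breaks, and C5-C8, the link between the two rings, breaks.

Which bonds take their place? C5-N3 forms, so the pyridine carbon C5 is bonded to the ring nitrogen N3 in place of C8. C8-O6 rises to a double bond, and O1-C4 rises to a double bond.

What is new in the products? C5 now bears an isocyanate group, a chain of N3, C8 and O6 with C8 at its centre. C4 stands in carbon dioxide, between O1 and the former carbonyl oxygen.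

Both barriers count from the reactant at its lowest located minimum, at B3LYP-D3(BJ)/def2-SVP in the gas phase, with geometries and harmonic frequencies of that level; in this class one molecule passes through the saddle point. Zero-point energy is what a molecule's vibrations keep at absolute zero; a barrier takes in its change from starting point to saddle point. A correction of -3.2 kcal/mol leads from 42.5 kcal/mol in electronic energy to 39.3 kcal/mol with zero-point energy. 233 reactions counted for the class: a median correction of -3.2 kcal/mol, four in five between -3.3 kcal/mol and -3.0 kcal/mol. What to try on a further reaction of the class: take off 3.2 kcal/mol, allow a margin of 0.2 kcal/mol; at least four cases in five stayed inside that. Here: 42.5 kcal/mol less 3.2 kcal/mol leaves 39.3 kcal/mol, against 39.3 kcal/mol computed: 0.0 kcal/mol apart, inside the margin.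

How often such an estimate holds was counted on some computed cases of the class; for further cases it may hold less often.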